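In the step `c1ccc(cc1)OC(=O)Nc1cccc2c1[cH:8][c:5](cc2)O.[CH3:7]>>O=C(NC1[C]2[C@H:8]([CH3:7])[C:5](=CC=C2C=CC=1)O)Oc1ccccc1`, the attacked ring carbon C8 of the substrate carries one hydrogen and stands next to C5, which bears a hydroxy group. The other ring neighbour of C8 is a ring-fusion carbon, and the carbon bonded to that one bears the nitrogen of the phenyl carbamate group. The step is an addition of a small carbon radical to a carbon of a six-membered aromatic ring. One bond forms, C8-C7, between the ring carbon and the carbon of the methyl radical. The ring bond C5-C8 becomes single, and in the product C8 carries both hydrogen and methyl. The product as drawn has its unpaired electron on the ring-fusion carbon next to C8.

The forecaster reasoned that an alpha position of the naphthalene core was a favourable site for attack. It reasoned that the second ring could help to delocalise the radical. The cost of disturbing the ring should therefore be smaller than for attack on a single benzene ring. The forecaster judged that the hydroxy group would add a little stabilisation to the developing radical system. Combining two species into one should cost translational and rotational entropy, and that cost should come on top of the electronic barrier. The forecaster reasoned that a moderately exothermic step should have an early transition state with the forming bond long.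

The optimised transition state has C8-C7 measuring 2.27 Å in the transition state. The forecast of 2.31 Å for C8-C7 is 0.04 Å longer than the calculated value. In the ring, the computation yields C5-C8 measuring 1.37 Å at the reactant end, C5-C8 at 1.39 Å in the transition structure and C5-C8 at 1.49 Å at the path's product end. In the product, the methyl carbon is bonded to C8, with C8-C7 of length 1.55 Å at the product end of the path.

For the energies, barriers start from the separate molecules, as gas-phase free energy (low modes after Grimme, 298 K, 1 atm). A neural network potential named OrbMol v2 yielded the energies and geometries. This addition has a 16.1 kcal/mol barrier. The blind forecast of 15.0 kcal/mol for the barrier lies 1.1 kcal/mol under the calculated value. Overall the step shows a reaction energy that comes to -13.1 kcal/mol between the separated, relaxed molecules of both sides. The path was followed from a single initial conformer. The potential imitates ωB97M-V/def2-TZVPD. To agree with DFT on like steps, the energy of the separated reactants was raised by four tenths of a kcal/mol.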